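What has to happen to the bonds when these two molecules react, `Br[C:5]#[N+:8][O-:9].N#CC[N:1]=[CH2:4]>>N#CC[N:1]1[C:5](Br)=[N:8][O:9][CH2:4]1`?

Let us start with the list and read it off the labels. C5-N1 and O9-C4 are the two new bonds that have to be made. C5-N8 drops to a double bond, and N1-C4 drops to a single bond. As drawn, from left to right, this step is a 1,3-dipolar cycloaddition of a nitrile oxide to an imine.

Now take the molecules one at a time. The left-hand partner, `[O-:9][N+:8]#[C:5]Br`, has a backbone that runs from C5 through N8 to O9. C5 carries a bromine atom and is joined to N8 by a triple bond. N8 bears a formal positive charge, and O9, at the other end, bears a formal negative charge. The right-hand partner, `[CH2:4]=[N:1]CC#N`, has a double bond between N1 and C4. C4 is a methylene end with two hydrogens and nothing else. N1 carries the cyanomethyl group, a methylene that links N1 to a cyano group, and that cyano group stands outside the list of changes.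

The two ends of the backbone meet the two ends of the double bond: C5 goes to N1, and O9 goes to C4. At the saddle point the reacting atoms form a ring of five atoms: C5, N8, O9, C4 and N1.

What is new in the product, `N#CC[N:1]1[CH2:4][O:9][N:8]=[C:5]1Br`, is a five-membered ring, closed by the two new bonds. The bromine stays on C5, the cyanomethyl group stays on N1, C4 is now a ring methylene bound to O9, and N8 and O9 bear no formal charge.

The geometries come from B3LYP-D3(BJ)/def2-SVP; the barriers, electronic energies in the gas phase, count from the separated molecules. 6.5 kcal/mol at B3LYP-D3(BJ)/def2-SVP, 8.8 kcal/mol at B3LYP-D3(BJ)/def2-TZVP: this step's barrier moves by +2.3 kcal/mol between the two. The class's own record, 50 steps computed alike: a median move of +3.1 kcal/mol, eight of ten from +2.0 kcal/mol to +4.2 kcal/mol: this step lies inside that span. What to allow for on a next step of this class computed alike: 1.1 kcal/mol around the barrier at B3LYP-D3(BJ)/def2-SVP with the class's median added, as in eight of ten or more of these steps. For this step too the sum came within the allowance: 9.6 kcal/mol, 0.8 kcal/mol from its barrier at B3LYP-D3(BJ)/def2-TZVP; with nothing added the two barriers lie 2.3 kcal/mol apart; this step is itself among the 50 steps counted.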